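`[CoH:6]<-1(<-[C-:4]#[O+])(<-[C-]#[O+])(<-[P:2](C)(c2ccccc2)C)<-[CH2:3]=[CH:1]1COc1ccc2c(C(=O)C=CC2=O)c1`

The naphthoquinone ether group on C1 is the same on both sides of the step, and Co6 keeps its phosphine and carbon monoxide ligands through it. The quinone ring keeps its carbonyl groups and its own alkene as well. Here is the step, start on the left, end on the right: `[CoH:6]<-1(<-[C-:4]#[O+])(<-[C-]#[O+])(<-[P:2](C)(c2ccccc2)C)<-[CH2:3]=[CH:1]1COc1ccc2c(C(=O)C=CC2=O)c1>>[Co:6](<-[C-]#[O+])(<-[P:2](C)(C)c1ccccc1)(<-[C-:4]#[O+])[C@@H:1](COc1cc2c(C(C=CC2=O)=O)cc1)[CH3:3]`.

The step is a hydride shift from cobalt to the end carbon of a bound alkene. The ligands on Co6 at the start include dimethylphenylphosphine and two carbon monoxide ligands. The carbon monoxide labelled C4 is the one tracked here, and its partner carries no label. In the starting complex Co6 carries H6 and holds C1 and C3 side-on as an alkene. At the end C1 sits on Co6 as an alkyl carbon, now a stereocentre, and C3 is the carbon of a methyl group holding the former H6. The atoms to watch are H6, C3, C1 and Co6, while P2 and C4 come along on the metal.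

The drawing still leaves things open. Does H6 let go of Co6 entirely at the end? Where does P2 stand relative to H6? How does the alkene sit against the Co6-H6 bond on the way up? What spin state does the complex have, and how many ligand arrangements went in? Was the quinone alkene tried as a partner for H6?

Both energies and geometries were obtained with OrbMol v2, which is a neural network potential; OrbMol v2 aims to copy ωB97M-V/def2-TZVPD, and a small network taught at that level on like steps corrected energies and geometries alike.

Taking those in turn: the drawing leaves it out, but at the end H6 and C3 are still held by Co6, an agostic contact. At the start P2 stands beside H6 on Co6, and at the end it still stands beside H6. The alkene starts turned across the bond from Co6 to H6 and has not fully lined up at the transition state. All three points were calculated with paired spins, as a singlet, and one arrangement of the ligands was computed. No other reactive group of the molecule was tried.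

Now the geometry, starting with the atom in motion. C3-H6 forms while Co6-H6 and Co6-C3 turn into an agostic contact. At the transition state C3-H6 is 1.64 Å, at the end 1.16 Å. Co6-H6 is 1.47 Å at the start, 1.49 Å at the saddle point and 1.76 Å at the end. At the saddle point Co6-C3 is 2.07 Å; it is 2.04 Å at the start and 2.22 Å at the end. The alkene carbons come next. At the start C1-C3 is 1.40 Å, at the transition state 1.42 Å, at the end 1.50 Å, and at the transition state Co6-C1 is 2.03 Å, at the end 1.96 Å. Then the angles: the angle Co6-H6-C3 is 83° at the saddle, and the angle C1-Co6-H6 is 84° at the transition state. On the ligand side, at the start Co6-C4 is 1.81 Å, at the transition state 1.78 Å, at the end 1.77 Å.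

Now the energies. The measure is gas-phase electronic energy, from the starting form. The step passes through a saddle point 14.4 kcal/mol above the start. The barrier comes from one starting conformer. The end lies 3.1 kcal/mol above the start, and from there the complex faces a return barrier of 11.3 kcal/mol. Electronic energies include no zero-point energy, while a hydrogen moves in this step. The earlier and later steps of the cycle were left out. The drawing fixed which carbon ends on cobalt, and the calculation did not choose it.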